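`CO[C:1](=[CH2:4])[O:7][CH2:3][C:2](N(C)C)=[CH2:9]`

One bond has to be made and one has to be broken: C4-C9 forms and O7-C3 breaks. Around them the double bonds move over. C1-O7 rises to a double bond, as does C3-C2, while C4-C1 drops to a single bond and C2-C9 drops to a single bond.

The starting material is `C=C(OC)OCC(=C)N(C)C`, written with labels as `CO[C:1](=[CH2:4])[O:7][CH2:3][C:2](N(C)C)=[CH2:9]`. C1 carries a methoxy group, the methylene end C4 and the oxygen O7. O7 is tied through the methylene C3 to C2, which bears the dimethylamino group and the second methylene end, C9. The chain C4, C1, O7, C3, C2, C9 therefore brings the two methylene ends within reach of each other. The product `[CH2:3]=[C:2]([CH2:9][CH2:4][C:1](=[O:7])OC)N(C)C` is a methyl ester, with O7 as its carbonyl oxygen, and C3 is now the free methylene end next to the dimethylamino group.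

At the saddle point the reacting atoms form a ring of six atoms in a chair shape. That saddle point and the minima on both sides of it were optimised at B3LYP-D3(BJ)/def2-SVP; every other level is a single point on those structures.

How high is the barrier at the level of the geometries, and what do the other levels make of it? What does the step release? How large is the shift from the first level to each of the others?

A word on bookkeeping comes before any energy: barriers are counted from the reactant at its lowest located minimum; unless something else is named they are given in electronic energy, in the gas phase, at B3LYP-D3(BJ)/def2-SVP.

For this rearrangement, the barrier in electronic energy above the reactant at its lowest located minimum in the gas phase, always with the saddle point and the minima on both sides as optimised at B3LYP-D3(BJ)/def2-SVP, comes to 24.9 kcal/mol at B3LYP-D3(BJ)/def2-SVP, 26.7 kcal/mol at PBE0-D3(BJ)/def2-TZVP and 29.5 kcal/mol at ωB97X-D/6-311+G(d,p).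

Now the reaction energies, taken in the same order of levels. The ester forms with a reaction energy in electronic energy between the separate, relaxed molecules of the two sides at B3LYP-D3(BJ)/def2-SVP in the gas phase that comes to -35.1 kcal/mol. Next stands a reaction energy in electronic energy between the separate, relaxed molecules of the two sides at PBE0-D3(BJ)/def2-TZVP//B3LYP-D3(BJ)/def2-SVP in the gas phase that comes to -37.0 kcal/mol. The third entry is a reaction energy in electronic energy between the separate, relaxed molecules of the two sides at ωB97X-D/6-311+G(d,p)//B3LYP-D3(BJ)/def2-SVP in the gas phase that comes to -38.5 kcal/mol.

That leaves the shifts in the barrier against the level of the geometries. Going from B3LYP-D3(BJ)/def2-SVP to PBE0-D3(BJ)/def2-TZVP//B3LYP-D3(BJ)/def2-SVP, in electronic energy in the gas phase, raises the barrier, counted from the reactant at its lowest located minimum, by 1.8 kcal/mol. Going from B3LYP-D3(BJ)/def2-SVP to ωB97X-D/6-311+G(d,p)//B3LYP-D3(BJ)/def2-SVP, in electronic energy in the gas phase, raises the barrier, counted from the reactant at its lowest located minimum, by 4.6 kcal/mol.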